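Read from the drawing, the step `[H]/[N:6]=[C:2]([O:9]C)/[C:4](O)=[CH:8]/N>>C[O:9][CH:8](N)[C:4](O)=[C:2]=[NH:6]` has a methoxy group on C2 and an amino group on C8, with a hydroxyl group on C4, the carbon between them. The bonds that change in this step: a carbon-oxygen bond forms, a carbon-oxygen bond breaks, a carbon-carbon single bond becomes a double bond and a carbon-carbon double bond becomes a single bond; the members of its class, steps that start from one molecule, drawn from two public data sets and recomputed here, share this pattern. For the class it counts which bonds change and which of them share an atom, nothing else in the molecule; no member has more than 10 non-hydrogen atoms.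

The reactant is an acyclic molecule of eight non-hydrogen atoms. Its two double bonds, C2-N6 and C4-C8, are joined through the C2-C4 single bond. N6 bears one hydrogen, and C8 bears one hydrogen beside its amino group, while C2 and C4 bear none. O9 is the atom that changes partners: C2-O9 breaks and C8-O9 forms, which carries the methoxy group from C2 to C8 across C4. C4-C8 drops to a single bond, and C2-C4 rises to a double bond. At the saddle point C2, C4, C8 and O9 form a four-membered ring, and N6 lies outside it. The product is a ketenimine, with cumulated double bonds running from C4 through C2 to N6. In it C2 bears no oxygen and has C4 and N6 as its two neighbours, and C8 is now a saturated carbon bearing the methoxy group, the amino group and one hydrogen.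

On geometries from B3LYP-D3(BJ)/def2-SVP throughout: electronic energies in the gas phase, with barriers from the minimum at the reactant end of the path. Between M06-2X/def2-TZVP and ωB97M-V/def2-TZVP this step's barrier moves by -3.6 kcal/mol: from 74.7 kcal/mol to 71.1 kcal/mol. Among the 302 steps of its class computed alike the median move is -3.6 kcal/mol; between -4.7 kcal/mol and -2.9 kcal/mol lie eight of ten: this step lies inside that span. With the median of the class added, the barrier at M06-2X/def2-TZVP met the one at ωB97M-V/def2-TZVP within 1.1 kcal/mol in eight of ten or more of the counted steps; the same sum and allowance serve for a next step computed alike. This step's own barriers, 74.7 kcal/mol at M06-2X/def2-TZVP and 71.1 kcal/mol at ωB97M-V/def2-TZVP, differ by 3.6 kcal/mol; the class's median added gives a sum of 71.1 kcal/mol, 0.0 kcal/mol away: within the allowance. This step is itself among the 302 steps counted.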